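Which bonds have to be made and broken in `Cc1cccc([C:7]#[N+:2][S-:4])c1.Cl[C:3]#[CH:5]>>Cc1cccc(-[c:7]2[n:2][s:4][c:3](Cl)[cH:5]2)c1`, and what does its barrier come to?

The step drawn here, read from left to right, is a 1,3-dipolar cycloaddition of a nitrile sulfide to an alkyne.

Two bonds have to be made: C7-C5 and S4-C3. Neither drawn molecule loses a bond outright; the other changes are in the order of two bonds already present. C7-N2 is a triple bond in the nitrile sulfide and a ring bond in the product, and C5-C3 is a triple bond in the alkyne and a ring bond in the product.

Take the nitrile sulfide next. Its chain runs from C7 through N2 to S4, with a formal positive charge on N2 and a formal negative charge on S4. N2 and S4 are joined by a single bond as drawn. C7 stands on a benzene ring, and that ring carries a methyl group meta to C7. The reacting ends of the chain are C7 and S4, with N2 between them.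

The alkyne has two carbon atoms: C3 bears a chlorine atom and C5 bears a hydrogen atom. Its two ends differ, and the drawing pairs them in one way: C5, with its hydrogen, is bonded to C7, the carbon end of the chain, and C3, with its chlorine, is bonded to S4, the sulfur end.

The product, `Cc1cccc(-[c:7]2[cH:5][c:3](Cl)[s:4][n:2]2)c1`, carries no formal charges and has a new five-membered ring of C7, N2, S4, C3 and C5, in which C7 bears the methylphenyl group, C3 the chlorine and C5 the hydrogen.

Both barriers count from the separated molecules, at B3LYP-D3(BJ)/def2-SVP, with geometries and harmonic frequencies of that level, as ideal gases at 298.15 K and 1 atm each; in this class two molecules meet at the saddle point. The Gibbs free energy of activation is the electronic barrier plus the changes in zero-point energy and thermal enthalpy, plus the entropy term, which is minus the temperature times the change in entropy. 8.5 kcal/mol in electronic energy, 19.6 kcal/mol in free energy: a correction of +11.1 kcal/mol. Two molecules become one unit at the saddle point, so free motion turns into vibration: the entropy term alone comes to +11.1 kcal/mol. Four in five of 337 counted reactions of the class show a correction from +10.6 kcal/mol to +13.8 kcal/mol, median +12.0 kcal/mol; here it lies inside that range. What to try on a further reaction of the class: add 12.0 kcal/mol, allow a margin of 1.8 kcal/mol; at least four cases in five stayed inside that. Here: 20.5 kcal/mol by the sum, 19.6 kcal/mol by the calculation: 0.9 kcal/mol apart, inside the margin.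

How often such an estimate holds was counted on some computed cases of the class; for further cases it may hold less often.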